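Question: in the step `Clc1c(N(C(=O)C2=C(NC3=C(C(CCC3)=O)[C@H]2CCC)C)C[CH:9]=[CH2:3])[c:1]c(cc1)C>>O=C(C1[C@@H](C2C(=O)CCCC=2NC=1C)CCC)N1c2[c:1]([CH2:3][CH:9]C1)c(ccc2Cl)C`, which bonds change, what does the transition state look like, and how high does the barrier lie?

In the reactant, C1 is the radical carbon of the aryl ring. One ring neighbour of C1 carries the methyl group. The other ring neighbour carries the amide nitrogen, and the ring carbon beyond that one carries the chlorine. The same nitrogen bears the allyl group: its methylene next to nitrogen is joined to C9, and C9 is double-bonded to the terminal methylene carbon C3. The bicyclic part of the molecule, attached at the amide carbonyl, holds no reacting atom. C1 and C3 lie in one molecule, and a bond between them closes a ring. C3-C1 forms and C3-C9 falls to a single bond; in the product the unpaired electron sits on C9. In kind, the step is an attack of an aryl radical on an allyl group that makes a six-membered ring.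

Two questions are open at the saddle point: how far apart are C3 and C1 there, and how far has C3-C9 moved from its length in the reactant? The reactant has C3-C9 measuring 1.32 Å at the reactant end of the path. The transition state shows a C3-C1 separation of 2.33 Å at the transition state and C3-C9 at 1.35 Å at the transition state. The product has a C3-C1 distance of 1.51 Å in the path's last minimum and C3-C9 at 1.49 Å in the path's last minimum.

Now the energy: how high is the climb, and where does the step finish? A neural network potential named OrbMol v2 gave both geometries and energies. For this answer, gas-phase electronic energy is meant, counted from the starting minimum. Closing the ring requires a barrier of 5.0 kcal/mol. The step comes with a -38.2 kcal/mol reaction energy, from the first minimum to the last. The path was traced from one initial conformer. The potential approximates ωB97M-V/def2-TZVPD.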